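How does the reaction `C[O:7][CH3:2].CC(C)(N)[CH:3]=[CH2:5]>>CC(C)(N)[CH:3]([CH2:5][O:7]C)[CH3:2]` run, and how high is the barrier on its way?

Let us take it one bond at a time, starting with what has to be made and what has to be broken. Two bonds form, C3-C2 and C5-O7. One bond breaks, C2-O7. And C3-C5 drops to a single bond.

Now put those labels on the drawings, and take your pencil if that helps. In `C[O:7][CH3:2]` the oxygen O7 carries two methyl groups, and C2 is one of them. In `CC(C)(N)[CH:3]=[CH2:5]` the atoms C3 and C5 are the two ends of the double bond. C5 is a methylene end, and C3 is joined to a carbon that bears two methyl groups and an amino group. None of the bonds of that carbon is on our list of changes.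

Compare this with the drawn product, `CC(C)(N)[CH:3]([CH2:5][O:7]C)[CH3:2]`. The methyl carbon C2 now sits on C3, and C5 carries O7, which keeps its other methyl group. So the ether has been cut at C2-O7, and its two fragments have been added across C3-C5. The reacting atoms C3, C5, O7 and C2 form a ring of four atoms at the transition state.

Before we walk along the path, we need two conventions. Barriers are counted from the complex of the two partners; unless something else is named they are given in electronic energy, in the gas phase, at B3LYP-D3(BJ)/def2-SVP. For the bonds, by bond order is meant the Wiberg bond order in the IAO basis, by charge the IAO charge.

Keep three bonds in view: C2-O7, C5-O7 and C3-C2. In the calculation, 3% into the stretch of the path in which the bonds change, the electronic energy at B3LYP-D3(BJ)/def2-SVP in the gas phase stands at 35.6 kcal/mol above the complex of the two partners; C3-C2 is 2.72 Å long (bond order 0.01), C5-O7 is 2.04 Å long (0.11), C2-O7 is 1.46 Å long (0.94).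

Where on the way does the transition state lie? The transition state comes at 51% of the stretch of the path in which the bonds change.

How high is the barrier there? The calculation gives a barrier in electronic energy above the complex of the two partners at B3LYP-D3(BJ)/def2-SVP in the gas phase that comes to 84.3 kcal/mol. Beside it stands a barrier in electronic energy above the complex of the two partners at ωB97M-V/def2-TZVP//B3LYP-D3(BJ)/def2-SVP in the gas phase that comes to 88.7 kcal/mol.

How far have the bond changes come at that point? Judged by how far the bond changes have come at the transition state, 56% on average (under 40% early, over 60% late), the transition state is central; the per cent of the stretch says where it lies on the way, which is another measure. Along the whole route, the path has a single stage.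

Now return to the same three labels, C3-C2, C5-O7 and C2-O7. On the computed path, 98% into the stretch of the path in which the bonds change, the electronic energy at B3LYP-D3(BJ)/def2-SVP in the gas phase stands at 46.7 kcal/mol above the complex of the two partners; C3-C2 is 2.12 Å long (bond order 0.90), C5-O7 is 1.41 Å long (0.95), C2-O7 is 2.30 Å long (0.04).

At 98% of that stretch the path is not yet at its end: the energy there lies 68.8 kcal/mol above the minimum at the product end of the path. The calculation finds a reaction energy of -22.1 kcal/mol in electronic energy between the minima at the two ends of the path at B3LYP-D3(BJ)/def2-SVP in the gas phase.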